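Student: what exactly is "the barrier" of this ring closure?

Tutor: Start with the bonds. In `C[C:2]#[N+:8][S-:7].CO[C:4]#[CH:3]>>CO[c:4]1[c:2](C)[n:8][s:7][cH:3]1`, two bonds form: C2-C4 and S7-C3. None is broken outright. C2-N8 in `CC#[N+][S-]` and C4-C3 in `C#COC` are both drawn as triple bonds, and both are ring bonds in `COc1csnc1C`. That product has a five-membered ring. It carries a methyl group on the carbon next to nitrogen and a methoxy group on the neighbouring ring carbon.

One saddle point lies on the way from the two molecules to that ring, yet its height can be quoted as several numbers, all correct. Two questions are open. Which kind of energy is being quoted? And where does the count begin?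

Let us fix a reference: the level is ωB97M-V/def2-TZVP//B3LYP-D3(BJ)/def2-SVP in the gas phase and the energies are given in electronic energy, unless something else is named; a barrier is counted from the separated molecules. For the bare electronic energy, the calculation finds a barrier of 11.3 kcal/mol in electronic energy above the separated molecules at ωB97M-V/def2-TZVP//B3LYP-D3(BJ)/def2-SVP in the gas phase.

Now take the kinds of energy one at a time. With zero-point energy included, the saddle point has a barrier of 12.0 kcal/mol in electronic energy with zero-point energy above the separated molecules at ωB97M-V/def2-TZVP//B3LYP-D3(BJ)/def2-SVP in the gas phase. Next comes enthalpy, with a barrier of 11.6 kcal/mol in enthalpy above the separated molecules at ωB97M-V/def2-TZVP//B3LYP-D3(BJ)/def2-SVP in the gas phase. The harmonic treatment of free energy brings a barrier of 22.7 kcal/mol in free energy (harmonic, 1 atm) above the separated molecules at ωB97M-V/def2-TZVP//B3LYP-D3(BJ)/def2-SVP in the gas phase.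

Soft vibrations can be handled in another way. The treatment of low modes after Grimme gives each vibration an entropy between that of a harmonic oscillator and that of a free rotor, nearer the rotor the softer the vibration, while zero-point energy and enthalpy stay harmonic. With this treatment the calculation arrives at a barrier of 23.2 kcal/mol in free energy (low modes after Grimme, 1 atm) above the separated molecules at ωB97M-V/def2-TZVP//B3LYP-D3(BJ)/def2-SVP in the gas phase.

The standard state is the remaining choice. Taken harmonically, the free energy then comes to a barrier of 20.8 kcal/mol in free energy (harmonic, 1 M) above the separated molecules at ωB97M-V/def2-TZVP//B3LYP-D3(BJ)/def2-SVP in the gas phase. With the low modes treated as above, the figure is a barrier of 21.3 kcal/mol in free energy (low modes after Grimme, 1 M) above the separated molecules at ωB97M-V/def2-TZVP//B3LYP-D3(BJ)/def2-SVP in the gas phase.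

Now for the second question. The two molecules can also form a complex, and that minimum offers a starting point of its own. From there, the calculation has a barrier of 16.4 kcal/mol in electronic energy above the complex of the two partners at ωB97M-V/def2-TZVP//B3LYP-D3(BJ)/def2-SVP in the gas phase. The corresponding free-energy figure is a barrier of 19.7 kcal/mol in free energy (harmonic, 1 M) above the complex of the two partners at ωB97M-V/def2-TZVP//B3LYP-D3(BJ)/def2-SVP in the gas phase.

How far apart do the two starting points lie? For the geometry level, counted from the complex of the two partners the barrier in electronic energy at B3LYP-D3(BJ)/def2-SVP in the gas phase is 6.1 kcal/mol higher than counted from the separated molecules. The depth of the complex is no sharp number here: in a double-zeta basis close partners borrow each other's basis functions, and that lowers both the complex and the transition state by a few kcal/mol against the separated molecules.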